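Notes to self on `C[C:4]1=[C:7](C)[CH:5]([OH:8])N1>>C[C:4]1([OH:8])N[CH:5]=[C:7]1C`. Start with what the drawing shows. The reactant `C[C:4]1=[C:7](C)[CH:5]([OH:8])N1` is a ring of four atoms: the nitrogen, C4, C7 and C5. C4 carries a methyl group and is bonded to the ring nitrogen. C7 carries the other methyl group and sits between C4 and C5. C5 has a hydrogen and the hydroxyl oxygen O8, and it too is bonded to the nitrogen. In the product `C[C:7]1=[CH:5]N[C:4]1(C)[OH:8]` the hydroxyl group stands on C4, next to the methyl group there. So the job of the step is clear from the drawing. C5-O8 breaks. C4-O8 forms. C4-C7 drops to a single bond. C5-C7 rises to a double bond. The hydroxyl group walks across the three carbons C5, C7 and C4. At the saddle point the reacting atoms C4, C7, C5 and O8 make a ring of four atoms.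

What would one expect without any numbers? The forecaster reasoned that a shift of this type cannot keep smooth bonding throughout, so it pictured the hydroxyl group as detached from C5 ahead of attaching to C4. The forecaster argued that the nitrogen lone pair would assist the departure from C5, so that C5-O8 should change before C4-O8. It reasoned that the methyl group on C4 would support positive charge there, so recombination at C4 should be easy. From this the forecaster inferred a path in two stages through one transition state. The forecaster judged both sides to be close in energy, so the transition state should be central. For the barrier the forecaster expected the cost of a disfavoured shift, eased by the help from nitrogen.

Now along the path, from the reactant end. Conventions once: what follows is electronic energy at B3LYP-D3(BJ)/def2-SVP in the gas phase wherever nothing else is named, with each barrier counted from the minimum at the reactant end of the path; and the bond orders are of Wiberg's kind, in the IAO basis.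

The place to look at is the top of the path, with O8 between its two carbons: at 49% of the stretch of the path in which the bonds change the electronic energy at B3LYP-D3(BJ)/def2-SVP in the gas phase is 85.6 kcal/mol above the minimum at the reactant end of the path, with C4-O8 at 2.04 Å (bond order 0.39), C5-O8 at 2.03 Å (0.40). Where does the saddle point sit? In the calculation the transition state lies at 49% of the stretch of the path in which the bonds change. On the position, the blind forecast that the transition state would be central holds: judged by how far the bond changes have come, the transition state is central.

How high is that? The path's own top corresponds to a barrier of 85.6 kcal/mol in electronic energy above the minimum at the reactant end of the path at B3LYP-D3(BJ)/def2-SVP in the gas phase. A single point on the same geometry yields a barrier of 83.9 kcal/mol in electronic energy above the minimum at the reactant end of the path at ωB97M-V/def2-TZVP//B3LYP-D3(BJ)/def2-SVP in the gas phase. The blind forecast of 45.0 kcal/mol for the barrier in electronic energy above the minimum at the reactant end of the path at B3LYP-D3(BJ)/def2-SVP in the gas phase lies 40.6 kcal/mol under the calculated value.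

Next, which of the two bonds to oxygen moves when? The midpoints are what the calculation offers: C5-O8 reaches half of its change at 42% of the stretch of the path in which the bonds change, and C4-O8 reaches half of its change at 56% of that stretch. As to the sequence, the blind forecast that C5-O8 would change before C4-O8 along the path has the numbers leaning its way: they put C5-O8 ahead, though not by enough on every measure for a firm call. Regarding the number of stages, the forecast that the path would run in two stages does not hold: along the path the bonds change in one stage.

Last, a look at the product side, to see where O8 stands between C5 and C4 on the way to the product minimum: at 77% of the stretch of the path in which the bonds change the electronic energy at B3LYP-D3(BJ)/def2-SVP in the gas phase is 63.5 kcal/mol above the minimum at the reactant end of the path, with C4-O8 at 1.76 Å (bond order 0.76), C5-O8 at 2.26 Å (0.10).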